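`Fc1ccc(Cn2cnc3ncn[c:2]([Br:1])c32)cc1.[Cu:4]<-1([O:3]C)<-[n]2ccc(C(C)(C)C)cc2-c2cc(C(C)(C)C)cc[n]12`

The same on both sides of the step are the purine ring system, the fluorobenzyl group on a nitrogen of its imidazole ring, the tert-butyl groups on the pyridine rings, and the methyl group on O3. The step is this: `Fc1ccc(Cn2cnc3ncn[c:2]([Br:1])c32)cc1.[Cu:4]<-1([O:3]C)<-[n]2ccc(C(C)(C)C)cc2-c2cc(C(C)(C)C)cc[n]12>>[Cu:4]<-1([Br:1])([c:2]2ncnc3c2n(cn3)Cc2ccc(F)cc2)(<-[n]2c(-c3[n]1ccc(c3)C(C)(C)C)cc(C(C)(C)C)cc2)[O:3]C`. OrbMol v2 (a neural network potential) gave both geometries and energies. At the start the two molecules lie together as a single complex. At the start Cu4 holds di-tert-butylbipyridine and methoxide. At the start the aryl halide lies beside the complex and is not bound to Cu4, so the barrier holds its whole approach. The reacting carbon C2 belongs to the pyrimidine ring of the purine and carries Br1. It sits between a ring nitrogen and a fusion carbon, and that fusion carbon carries the nitrogen with the fluorobenzyl group. The step is the cleavage of an aryl-halogen bond at a neutral copper complex, an oxidative addition. As drawn, Cu4-C2 and Cu4-Br1 form, and C2-Br1 breaks. On the product side, Cu4 holds C2, Br1, O3 and the pair of pyridine nitrogens. This is one step of the cycle, from a complex treated as already formed. All three points were computed as singlets. The drawing gives the connections alone, and an exam answer must go on to the shape and the energy. How far has C2-Br1 stretched at the top? Does Cu4 already hold both C2 and Br1 there? How does the angle at Cu4 open on the way to the finish? What is the barrier? Take the bond to bromine first. C2-Br1 goes from 1.90 Å at the outset to 2.18 Å at the top and to 2.96 Å at the finish. Now take the new contacts to the metal. Cu4-C2 passes from 2.04 Å at the top to 1.88 Å at the finish. Cu4-Br1 is 2.39 Å at the top and 2.34 Å at the finish. The angles at Cu4 come next. The angle C2-Cu4-Br1 runs from 58° at the top to 88° at the finish. The angle O3-Cu4-C2 is 93° at the top and 83° at the finish. The methoxide oxygen stays on the metal at both points. Cu4-O3 is 1.93 Å at the top and 1.85 Å at the finish. OrbMol v2 imitates ωB97M-V/def2-TZVPD; a small network taught at this level on like steps corrected the electronic energies. The electronic energies hold no zero-point energy. The measure is gas-phase electronic energy, from the starting form. The step takes a climb of 24.5 kcal/mol to the saddle point. Only one starting arrangement and conformer of the partners was followed. The second minimum sits 12.5 kcal/mol above the first. The finish faces a return barrier of 12.0 kcal/mol.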